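Across `c1(cc(C(N)=O)cc(C2NCCN=2)c1)NC(=O)c1ccc(C(N(C[CH:7]=[CH2:4])c2cc(cc([c:6]2)C(N)=O)C2NCCN=2)=O)cc1>>NC(c1cc(cc(c1)C1=NCCN1)NC(c1ccc(C(=O)N2c3cc(cc(C(N)=O)[c:6]3[C@H:7]([CH2:4])C2)C2NCCN=2)cc1)=O)=O` one bond has to be made, C7-C6, and no drawn bond has to be broken. C4-C7 is double in the reactant and falls to a single bond in the product. The reactant carries its open valence on C6, a carbon of the aromatic ring; the product carries it on C4, a methylene end. The drawing shows an attack of an aryl radical on an allyl group that closes a five-membered ring.

Two substituted ring carbons flank C6: one bears a nitrogen, the other a carboxamide group. That nitrogen also carries the allyl group, in which C7 is the inner alkene carbon and C4 the terminal one. C6 and C7 are linked through the ring carbon, the nitrogen and a methylene group, so the new bond closes a ring. The acyl group on the same nitrogen carries a further arene with no labelled atom on it.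

How far apart are C7 and C6 in the transition structure, and how does C4-C7 compare there with its length on either side? The transition state has C7-C6 at 2.25 Å at the transition state, and the product has a C7-C6 distance of 1.53 Å at the path's product end. For the alkene bond, the reactant has C4-C7 measuring 1.33 Å at the reactant end, the transition state has C4-C7 measuring 1.36 Å at the saddle point, and the product has C4-C7 of length 1.48 Å at the product end of the path.

How high is the barrier to this closure, and where does the step end? For the energies, the measure is gas-phase free energy (low modes treated after Grimme, 298 K, 1 atm), from the minimum on the reactant side. Energies and structures were taken from a neural network potential, OrbMol v2. The closure of the ring faces a 3.1 kcal/mol barrier. For the step as a whole, the calculation reports a reaction energy that comes to -30.8 kcal/mol between the path's two minima. One initial conformer underlies the barrier. The potential approximates ωB97M-V in def2-TZVPD.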